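Which bonds have to be made and broken between the named atoms of `C[C:7](=[O:2])[O:5][CH2:6][CH2:1]c1ncco1>>C[C:7]([OH:2])=[O:5].c1coc([CH:1]=[CH2:6])n1`?

As drawn, from left to right, this step is an ester pyrolysis (syn elimination of an acid from a carboxylic or carbonic ester).

One bond has to be made, H1-O2, and two have to be broken, H1-C1 and C6-O5. Three further bonds between the reacting atoms change their order in the same step: C1-C6 rises to a double bond, O5-C7 rises to a double bond, and C7-O2 drops to a single bond.

What molecule carries these atoms? It is an acetate ester. C7 is the carbonyl carbon: it bears a methyl group, a double bond to O2 and a single bond to O5. O5 is the ester oxygen, and it links C7 to a chain of two carbons, C6 and C1, both methylene groups. C6 is joined to O5, and C1 is joined to a ring.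

What sits at the reacting atoms beyond the ester group? C1 bears an oxazole ring, five-membered, with one nitrogen and one oxygen in it. The ring carbon bonded to C1 stands between those two ring atoms. C1 also bears H1 and one further hydrogen, and C6 bears two hydrogens that stay on it through the step.

Which atoms make up the ring at the saddle point? The reacting atoms H1, O2, C7, O5, C6 and C1 form a ring of six atoms there, with H1 between O2 and C1.

What is new in the products? There are two molecules. In acetic acid, O2 bears the former H1 and O5 is the carbonyl oxygen. In the other product, the oxazole ring carries a vinyl group: C1 bears the ring and one hydrogen, and C6 is a terminal methylene.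

Counted from the reactant at its lowest located minimum; in this class one molecule passes through the saddle point; all at B3LYP-D3(BJ)/def2-SVP, geometries and harmonic frequencies too, as an ideal gas at 298.15 K and 1 atm. Added here are the changes in zero-point energy and thermal enthalpy and the entropy term, which is minus the temperature times the change in entropy. A correction of -4.0 kcal/mol leads from 42.9 kcal/mol in electronic energy to 38.9 kcal/mol in free energy. 208 reactions of the class are counted: their median correction is -4.8 kcal/mol, and four of five run from -5.8 kcal/mol to -3.8 kcal/mol; here it lies inside that range. For a further reaction of the class: its electronic barrier less 4.8 kcal/mol, margin 1.0 kcal/mol: enough in at least four of five counted reactions. Here: 42.9 kcal/mol less 4.8 kcal/mol leaves 38.1 kcal/mol, against 38.9 kcal/mol computed: 0.8 kcal/mol apart, inside the margin.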